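The question is what happens to the ring opening of `O=[C:6]1[CH:4]=[CH:3][C@@:5]1(F)c1ccco1` when the 2-furyl group on C5 is replaced by the isopropyl group of `CC(C)[C@@]1(F)C=CC1=O`, and how high each barrier comes out.

Both molecules are drawn with a four-membered carbon ring that holds one carbonyl group and one carbon-carbon double bond. C5 stands next to the carbonyl carbon C6 and carries a fluorine atom and the varied group. In the opening, C6-C5 breaks, C6-C4 rises to a double bond, C3-C5 rises to a double bond and C4-C3 drops to a single bond. The open chains are `O=C=C/C=C(/F)c1ccco1` and `CC(C)/C(F)=C\C=C=O`. The change in structure sits on one end of the breaking bond.

From the structures one would expect the 2-furyl group to conjugate with the new double bond at C5 as the ring opens. The forecaster reasoned that the extended pi system of the open transition state would gain from this conjugation, and it thought that the reactant would profit only slightly. The forecaster argued that the isopropyl group would offer only weak help to the breaking bond. The fluorine on C5 was thought to cancel between the two members. The forecaster concluded that the 2-furyl member would have the lower barrier, and it reasoned that aryl conjugation would be the source of the gap.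

The level is ωB97M-V/def2-TZVP//B3LYP-D3(BJ)/def2-SVP in the gas phase and the energies are given in electronic energy, unless something else is named; a barrier is counted from the minimum at the reactant end of the path. The blind forecast that the 2-furyl member would have the lower barrier holds: the barrier in electronic energy above the minimum at the reactant end of the path at ωB97M-V/def2-TZVP//B3LYP-D3(BJ)/def2-SVP in the gas phase for the 2-furyl member, 26.1 kcal/mol, is lower than that for the isopropyl member, 28.7 kcal/mol. Between the two members, the barrier in electronic energy above the minimum at the reactant end of the path at ωB97M-V/def2-TZVP//B3LYP-D3(BJ)/def2-SVP in the gas phase of the 2-furyl member lies 2.6 kcal/mol below that of the isopropyl member. The blind forecast of 3.0 kcal/mol for the gap by which the 2-furyl member would lie below the other, both barriers taken in electronic energy above the minimum at the reactant end of the path at ωB97M-V/def2-TZVP//B3LYP-D3(BJ)/def2-SVP in the gas phase, came out 0.4 kcal/mol too large, which counts as a hit.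

The transition states come next. The atoms to ask about are C6 and C5, the two ends of the breaking bond. The bond orders are of Wiberg's kind, in the IAO basis and the charges are IAO charges, at B3LYP-D3(BJ)/def2-SVP. On these two atoms, the two members are about the same in the charge on C6 and the charge on C5, all at the transition state. For the position along the path, the transition state of the 2-furyl member is late, and the transition state of the isopropyl member is central.

The step ends at the two open chains, and the reaction energy in electronic energy between the minima at the two ends of the path at ωB97M-V/def2-TZVP//B3LYP-D3(BJ)/def2-SVP in the gas phase for the isopropyl member, -1.7 kcal/mol, is higher than that for the 2-furyl member, -5.6 kcal/mol.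

A second look at the two barriers closes the answer. The calculation also gives a barrier for the 2-furyl member of 21.3 kcal/mol in electronic energy above the minimum at the reactant end of the path at B3LYP-D3(BJ)/def2-SVP in the gas phase. Beside it stands a barrier for the isopropyl member of 25.0 kcal/mol in electronic energy above the minimum at the reactant end of the path at B3LYP-D3(BJ)/def2-SVP in the gas phase.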